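What sits at the reacting atoms of `O=[S:3]1(=O)[CH2:9][CH:1]=[CH:6][CH:4]=[C:8](Cl)[CH2:2]1`? The sulfur S3 carries two oxygens and is bonded to two methylene carbons, C9 and C2, and these three atoms belong to a seven-membered ring. Next to C9 stands the alkene carbon C1, which bears one hydrogen. Next to C2 stands the alkene carbon C8, which bears the chlorine.

And what becomes of them? The step as drawn is `O=[S:3]1(=O)[CH2:9][CH:1]=[CH:6][CH:4]=[C:8](Cl)[CH2:2]1>>O=[S:3]=O.Cl[C:8](/[CH:4]=[CH:6]\[CH:1]=[CH2:9])=[CH2:2]`. The step drawn here, read from left to right, is a cheletropic loss of sulfur dioxide from a 2,7-dihydrothiepine 1,1-dioxide to a hexa-1,3,5-triene whose middle double bond is cis along the chain.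

Which bonds to sulfur are lost? C9-S3 and C2-S3 break, and S3 departs with both of its oxygens as `O=S=O`.

Which bonds change along the carbons? C9-C1, C6-C4 and C8-C2 each rise to a double bond. C1-C6 and C4-C8 each drop to a single bond. What is new in `[CH2:9]=[CH:1]/[CH:6]=[CH:4]\[C:8](=[CH2:2])Cl` is an open chain of six carbons, with C9 and C2 as its two methylene ends, each free of sulfur.

Both barriers are electronic energies in the gas phase, counted from the reactant at its lowest located minimum, on geometries from B3LYP-D3(BJ)/def2-SVP. This step's barrier reads 19.6 kcal/mol at B3LYP-D3(BJ)/def2-SVP and 36.2 kcal/mol at ωB97M-V/def2-TZVP, a move by +16.6 kcal/mol. Of its class 109 steps are computed alike: for them that move has a median of +16.9 kcal/mol, and eight of ten lie between +16.1 kcal/mol and +17.3 kcal/mol: this step lies inside that span. For a next step computed alike expect the barrier at ωB97M-V/def2-TZVP within 0.8 kcal/mol of its barrier at B3LYP-D3(BJ)/def2-SVP plus the class's median: eight of ten or more of the counted steps lay inside. Taken as it is, this step's barrier at B3LYP-D3(BJ)/def2-SVP misses the one at ωB97M-V/def2-TZVP by 16.6 kcal/mol; the class's median added gives a sum of 36.5 kcal/mol, 0.3 kcal/mol away: within the allowance. The 109 steps counted include this step.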